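A forecaster working blind had the two structures, the bonds that change, the level, the medium and the question, and it had no computed number. The step is drawn as `C=C[C:5]#[N+:6][O-:9].CC(=O)C1=CC(=O)[CH:8]=[CH:2]C1=O>>C=C[C:5]1=[N:6][O:9][C@@H:8]2C(=O)C=C(C(C)=O)C(=O)[C@H:2]12`. The step drawn here, read from left to right, is a 1,3-dipolar cycloaddition of a nitrile oxide to an alkene. Partner A is `C=C[C:5]#[N+:6][O-:9]`, which bears C5, N6 and O9, and partner B is `CC(=O)C1=CC(=O)[CH:8]=[CH:2]C1=O`, which bears C2 and C8.

In partner A, C5 carries the vinyl group and is triply bonded to N6, and N6 is bonded to O9, which bears the formal negative charge. Partner B is a six-membered ring with two ring carbonyl groups and an acetyl group. C2 and C8 are the two ring carbons of the double bond that carries no substituent, and each of them is bonded to a ring carbonyl carbon. As drawn, C5-C2 forms and O9-C8 forms, which closes a five-membered ring of C5, N6, O9, C8 and C2. This new ring shares C2 and C8 with the six-membered ring. C2-C8 drops to a single bond, and the triple bond C5-N6 is drawn as a double bond in the product.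

The forecaster reasoned that the double bond between C2 and C8 should be strongly electron-poor. It reasoned that the ring carbonyl groups and the acetyl group should pull on that bond. It also reasoned that a nitrile oxide should react readily with such an alkene. The forecaster judged that the vinyl group on C5 should stabilize the dipole slightly and cost some activation. From these points the forecaster guessed one value for the barrier above the complex of the partners.

For the geometry, the forecaster mistook C5 for the larger and more nucleophilic end of the dipole, whereas in a nitrile oxide the nucleophilic end, with the larger HOMO coefficient, is the oxygen. It expected C5 to reach C2 first and O9 to trail. It guessed one distance for each forming bond, with O9-C8 the longer of the two. The forecaster expected a strongly exothermic step because two sigma bonds should form at the cost of weak pi bonding. It concluded that the transition state should come early, with both forming bonds still long.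

The height of the climb is the first question for the calculation. For the energies, unless something else is named, an energy here is an electronic energy at ωB97M-V/def2-TZVP on geometries from B3LYP-D3(BJ)/def2-SVP in the gas phase, and a barrier is counted from the complex of the two partners. The calculation arrives at a barrier in electronic energy above the complex of the two partners at ωB97M-V/def2-TZVP//B3LYP-D3(BJ)/def2-SVP in the gas phase that comes to 16.0 kcal/mol. The blind forecast of 11.0 kcal/mol for the barrier in electronic energy above the complex of the two partners at ωB97M-V/def2-TZVP//B3LYP-D3(BJ)/def2-SVP in the gas phase was 5.0 kcal/mol too low. The step as a whole carries a reaction energy of -33.5 kcal/mol in electronic energy between the minima at the two ends of the path at ωB97M-V/def2-TZVP//B3LYP-D3(BJ)/def2-SVP in the gas phase.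

The frontier orbitals of the two partners come next. Partner A has the HOMO of partner A at -6.8 eV at B3LYP-D3(BJ)/def2-SVP and the LUMO of partner A at -1.6 eV at B3LYP-D3(BJ)/def2-SVP. Partner B has the HOMO of partner B at -7.4 eV at B3LYP-D3(BJ)/def2-SVP and the LUMO of partner B at -4.1 eV at B3LYP-D3(BJ)/def2-SVP. Set against each other, these levels give two gaps: the gap from the HOMO of partner A to the LUMO of partner B at B3LYP-D3(BJ)/def2-SVP, 2.7 eV, is smaller than the gap from the HOMO of partner B to the LUMO of partner A at B3LYP-D3(BJ)/def2-SVP, 5.8 eV.

The flow of charge between the partners can be followed along the path. Here, by bond order is meant the Wiberg bond order in the IAO basis, by charge the IAO charge, at B3LYP-D3(BJ)/def2-SVP. Partner A has given up 0.07 e of charge at the transition state, and partner B has taken up 0.07 e of charge at the transition state. Within partner A, O9 carries a charge of -0.35 e on O9 at the reactant end of the path and a charge of -0.27 e on O9 at the transition state. On the neighbouring end of the dipole, C5 carries a charge of 0.01 e on C5 at the reactant end of the path and a charge of 0.06 e on C5 at the transition state. Within partner B, C2 carries a charge of -0.16 e on C2 at the reactant end of the path and a charge of -0.19 e on C2 at the transition state. Its ring neighbour C8 carries a charge of -0.14 e on C8 at the reactant end of the path and a charge of -0.13 e on C8 at the transition state.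

The geometry of the path is the next matter. Along the path the bonds change in one stage. The carbon-carbon contact of the saddle region appears as C5-C2 at 2.14 Å at the transition state. The forecast of 2.20 Å for C5-C2 was 0.06 Å too long, which counts as a hit. The carbon-oxygen contact appears as O9-C8 at 2.26 Å. The forecast of 2.40 Å for O9-C8 was 0.14 Å too long, which counts as a hit. The new ring carries C5-C2 at 1.53 Å at the product end of the path and O9-C8 at 1.46 Å.

Bond orders give the electronic side of the same geometry. The two new contacts show a bond order of 0.32 for C5-C2 at the transition state and a bond order of 0.24 for O9-C8. The bonds of the two partners that change their order show a bond order of 2.02 for C5-N6, a bond order of 1.50 for C2-C8 and a bond order of 1.42 for N6-O9, which is drawn as a single bond on both sides and changes only in its computed order. C5-C2 has covered 34% of the way to its product bond order, and O9-C8 has covered 26% of the way to its product bond order. On average the two forming bonds stand at 30% of their change in bond order, and the two forming bonds have a synchronicity of 0.87 at the transition state. The blind forecast that the transition state would be early holds: the transition state is early.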